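The first thought on seeing `O=[C:7]1[CH:2]=[C:1](c2ccco2)[C@@H:6]1Cl>>O=[C:7]=[CH:2]/[C:1](c1ccco1)=[CH:6]/Cl` goes to the ring on the left. It has four members and carries a ketone group, a chlorine and a furan ring. C7 is the carbonyl carbon, C6 bears the chlorine, and C1 bears the furan ring, with C2 standing between C1 and C7. As drawn, C7-C6 breaks, C7-C2 rises to a double bond, C1-C6 rises to a double bond, and C2-C1 drops to a single bond. As drawn, from left to right, this step is an electrocyclic ring opening of a cyclobutenone to a vinylketene.

How high should the climb be? The forecaster reasoned that the chlorine on C6 would rotate outward and that its lone pairs would mix favourably with the developing orbital at the breaking bond. That mixing should lower the barrier relative to the unsubstituted ring. The forecaster thought that the furyl group on C1 would stabilize the growing conjugation at the transition state, and that this would trim the barrier again. The forecaster concluded that the barrier would lie somewhat below that of the bare parent ring.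

How far should C7-C6 stretch on the way up? The forecaster pictured this bond as clearly lengthened at the transition state, with the ring already twisted. The forecaster guessed a single value for the length from that picture.

Where on the path should the saddle point lie? The forecaster reasoned that the gain from opening the ring would be set against the lengthening and rotation needed for the new pi system to form. It concluded that the two would balance in a central transition state.

The height comes first. The level is ωB97X-D/def2-TZVP//B3LYP-D3(BJ)/def2-SVP in the gas phase and the energies are given in electronic energy, unless something else is named; a barrier is counted from the minimum at the reactant end of the path. For this ring opening the calculation has a barrier in electronic energy above the minimum at the reactant end of the path at ωB97X-D/def2-TZVP//B3LYP-D3(BJ)/def2-SVP in the gas phase that comes to 26.8 kcal/mol. Beside that number, the blind forecast of 27.0 kcal/mol for the barrier in electronic energy above the minimum at the reactant end of the path at ωB97X-D/def2-TZVP//B3LYP-D3(BJ)/def2-SVP in the gas phase lies 0.2 kcal/mol over the calculated value and counts as a hit. The opening comes with a reaction energy in electronic energy between the minima at the two ends of the path at ωB97X-D/def2-TZVP//B3LYP-D3(BJ)/def2-SVP in the gas phase that comes to 5.1 kcal/mol.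

What of the breaking bond? The optimised structures have a C7-C6 distance of 1.57 Å at the reactant end of the path and a C7-C6 distance of 2.13 Å at the transition state. The forecast of 2.12 Å for C7-C6 is 0.01 Å shorter than the calculated value and counts as a hit.

What happens to the charges at the two ends of that bond? By bond order is meant the Wiberg bond order in the IAO basis, by charge the IAO charge, at B3LYP-D3(BJ)/def2-SVP. C7 carries a charge of 0.37 e on C7 at the reactant end of the path and a charge of 0.40 e on C7 at the transition state. C6 carries a charge of -0.15 e on C6 at the reactant end of the path and a charge of -0.25 e on C6 at the transition state.

How far have the bonds come at the saddle point? The breaking bond shows a C7-C6 bond order of 0.39, and C7-C6 has covered 60% of the way to its product bond order. The three bonds that change order stand at a C7-C2 bond order of 1.37, a C1-C6 bond order of 1.28 and a C2-C1 bond order of 1.31. Along the whole path, along the path the bonds change in one stage. As to the place of the saddle point on the path, the blind forecast that the transition state would be central holds: the saddle point is central.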